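`COC(OC)[C:3]#[CH:4].C[BH:7]C`

Could you take me through how this borane adds to the alkyne, from one side of the path to the other?

Two bonds have to be made and one broken: C3-B7 and C4-H7 form and B7-H7 breaks, in the reaction `COC(OC)[C:3]#[CH:4].C[BH:7]C>>COC(OC)[C:3](=[CH2:4])[B:7](C)C`.

Look at the left side. In `[CH:4]#[C:3]C(OC)OC` a triple bond joins C3 and C4. C4 is the terminal carbon and carries its own hydrogen, while C3 is bonded to the carbon that bears the two methoxy groups. In `C[BH:7]C` the boron atom B7 carries two methyl groups and the hydrogen H7.

Now the right side, `[CH2:4]=[C:3]([B:7](C)C)C(OC)OC`. B7 is bonded to C3, the former H7 is bonded to C4, and C3-C4 is a double bond, drawn as a triple bond on the left. C3 carries boron and the carbon with the two methoxy groups, and C4 carries two hydrogens, the former H7 among them. B7 still has its two methyl groups.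

The step drawn here, read from left to right, is a hydroboration of an alkyne by a free monomeric borane, boron and hydrogen adding to one side over four centres.

C3-B7, C4-H7 and B7-H7 are the bonds to follow, and two conventions hold from here on. For the energies, unless something else is named, barriers are counted from the complex of the two partners and given in electronic energy, in the gas phase, at B3LYP-D3(BJ)/def2-SVP. For the bonds, the charges are IAO charges and the bond orders are of Wiberg's kind, in the IAO basis.

Where does the transition state lie? The transition state comes at 39% of the stretch of the path in which the bonds change. The bonds to look at there are C3-B7, C4-H7 and B7-H7, and with them the energy. 39% of the way along the stretch of the path in which the bonds change, the electronic energy at B3LYP-D3(BJ)/def2-SVP in the gas phase lies 6.2 kcal/mol above the complex of the two partners; C3-B7 measures 1.84 Å (bond order 0.47), C4-H7 measures 1.93 Å (0.09), B7-H7 measures 1.24 Å (0.80).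

How high is the barrier that the two partners cross? The calculation gives a 6.2 kcal/mol barrier above the complex of the two partners, in electronic energy at B3LYP-D3(BJ)/def2-SVP in the gas phase. Beside it stands a 6.6 kcal/mol barrier above the complex of the two partners, in electronic energy at ωB97M-V/def2-TZVP//B3LYP-D3(BJ)/def2-SVP in the gas phase.

How far have the bonds come by the transition state? The three forming and breaking bonds have made 24% of their change in bond order at the transition state, on average: by that measure (under 40% early, over 60% late) it is early; where it lies on the way, in per cent of the stretch, is another measure. Which of the two new bonds is further along there, C3-B7 or C4-H7? At the transition state, C4-H7 is less advanced than C3-B7. And how does C3-B7 stand against the bond that breaks, B7-H7? At the transition state, C3-B7 is further along than B7-H7.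

Now widen the view from that single point to the whole stretch. Do the bonds change together or one after the other? Along the path C3-B7 changes before C4-H7. Each of the three bonds has its own midpoint: C3-B7 is half changed at 44% of the stretch of the path in which the bonds change; C4-H7 is half changed at 60% of that stretch; B7-H7 is half changed at 58% of that stretch. The path runs in two stages through a single transition state, with no minimum between them.

Now turn to H7, which by the right-hand structure has to end up on C4. Take C3-B7, C4-H7 and B7-H7 once more: 98% of the way along the stretch of the path in which the bonds change, the electronic energy at B3LYP-D3(BJ)/def2-SVP in the gas phase lies 31.4 kcal/mol below the complex of the two partners; C3-B7 measures 1.55 Å (bond order 0.93), C4-H7 measures 1.11 Å (0.92), B7-H7 measures 2.15 Å (0.04).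

The point at 98% of that stretch is not the path's end: its energy stands 20.5 kcal/mol above the minimum at the product end of the path. The step has a reaction energy that comes to -51.9 kcal/mol between the minima at the two ends of the path, in electronic energy at B3LYP-D3(BJ)/def2-SVP in the gas phase.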